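`COC(=O)C[C:5](=[CH2:9])[CH2:7][S@@:1](C)=[O:3]>>COC(=O)C[C:5]([CH2:9][O:3][S:1]C)=[CH2:7]`

`C[S@@:1]([CH2:7][C:5](c1ccncc1)=[CH2:9])=[O:3]>>C[S:1][O:3][CH2:9][C:5](c1ccncc1)=[CH2:7]`

As drawn, from left to right, either reaction is a [2,3]-sigmatropic rearrangement of an allylic sulfoxide or selenoxide (the Mislow-Evans type).

Both reactions share one reacting core, and its atoms carry the same labels in each. S1 is the sulfur of a methyl sulfoxide, with O3 on it. S1 is bonded to C7, a methylene, and C7 is bonded to C5, which is double-bonded to the terminal methylene C9. In both reactions C9-O3 forms and C7-S1 breaks in the same step. C5-C7 rises to a double bond, C9-C5 drops to a single bond, and S1-O3 drops to a single bond. One group differs, and it sits on C5. C5 neither gains nor loses a neighbour, and it stands next to both C7 and C9, the two carbons that change partners. In the (methoxycarbonyl)methyl member, C5 carries a methylene bearing a methyl ester. In the 4-pyridyl member, C5 carries a pyridine ring, attached through the ring carbon opposite the nitrogen. The products are sulfenate esters: C9 now carries O3, O3 carries S1, S1 keeps its methyl group, and C7 is the new terminal methylene, double-bonded to C5. The ester side chain and the pyridine ring stay on C5.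

The level and the medium stay the same throughout: B3LYP-D3(BJ)/def2-SVP, in the gas phase; the zero of both barriers is the reactant at its lowest located minimum; which barrier is the lower is said only for gaps over 1.0 kcal/mol; both kinds of energy rest on the geometries computed at B3LYP-D3(BJ)/def2-SVP, and the harmonic frequencies are computed there too; a free energy here means 298.15 K and an ideal gas at 1 atm for every molecule.

In electronic energy the barrier is 15.8 kcal/mol for the (methoxycarbonyl)methyl member and 11.9 kcal/mol for the 4-pyridyl member, a gap of 3.9 kcal/mol with the 4-pyridyl member as the lower.

The barriers in free energy are 16.2 kcal/mol for the (methoxycarbonyl)methyl member and 11.8 kcal/mol for the 4-pyridyl member; the 4-pyridyl member's is the lower by 4.4 kcal/mol.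

The barriers move by +0.4 kcal/mol for the (methoxycarbonyl)methyl member and by -0.1 kcal/mol for the 4-pyridyl member between electronic energy and free energy; the 4-pyridyl member's barrier less the (methoxycarbonyl)methyl member's makes a gap of -3.9 kcal/mol before the change and of -4.4 kcal/mol after, a move of 0.5 kcal/mol.

With 156 pairs of 125 reactions of this class counted, barriers move by 0.3 kcal/mol in the median, gaps by 0.4 kcal/mol, each taken without its sign; in eight of ten pairs the gap moves by 0.9 kcal/mol at most; the order that is called in electronic energy, in 86 pairs, stands in free energy in 76, is turned round in none and is too close to call in 10; this pair is among those counted.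

When a further pair of the class is taken up, what the gap is in electronic energy serves as the estimate in free energy, and eight of ten stay within 0.9 kcal/mol of that; a barrier's own median move, 0.3 kcal/mol, does not exceed a gap's 0.4 kcal/mol; none of these numbers says how accurate the harmonic treatment is.

Here the gap moves by 0.5 kcal/mol, which is within the allowance of 0.9 kcal/mol; the 4-pyridyl member has the lower barrier in electronic energy and in free energy alike: the order holds.

How often such an estimate holds was counted on some computed cases of the class; for further cases it may hold less often.

Outside that comparison, on the same geometries, the more reliable ωB97M-V/def2-TZVP gives electronic barriers of 29.9 kcal/mol for the (methoxycarbonyl)methyl member and 24.3 kcal/mol for the 4-pyridyl member.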